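On seeing `N[C:6](N)=[CH:8]C[O:1][CH:4]=O` beside `N[C:6](N)([CH:4]=O)[C@H:8]1C[O:1]1`, the forecaster thought of an acyl transfer joined to a ring closure. As drawn, the formyl carbon C4 is bonded to the ester oxygen O1 in the reactant and to C6 in the product. O1 ends up in a three-membered ring with C8 and the methylene carbon. C6 carries two amino groups on both sides of the arrow.

The forecaster mistakenly reasoned that the two amino groups would make C6 the nucleophile toward the formyl carbon, when in fact they make the far alkene carbon, C8, the nucleophilic one. On that mistaken premise it reasoned that O1 would become alkoxide-like on giving up C4, and that it could then capture C8. Against this supposed push the forecaster expected several costs: lost conjugation of the amino lone pairs with the double bond, a small ring to be built, a quaternary carbon to be made, and a tether that would have to deliver two atoms at once. The forecaster argued that the absence of any medium would add to the cost of a polarised saddle point. The barrier was therefore expected to be high. The forecaster assumed that the step would cost energy overall, so that the saddle point should look like the product. The ester bond was expected to be stretched and the new carbon-carbon bond to be already fairly short.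

The geometry comes before any energy. At the saddle point the reacting atoms C4, O1, C8 and C6 form a ring of four, and the optimised structure has a single imaginary frequency of 689i cm-1. For the new carbon-carbon bond the calculation finds a C6-C4 distance of 1.83 Å at the transition state, set against a C6-C4 distance of 1.55 Å at the product end of the path. The blind forecast of 2.05 Å for C6-C4 at the transition state is 0.22 Å longer than the calculated value. The ester bond starts from a C4-O1 distance of 1.32 Å at the reactant end of the path and stands at a C4-O1 distance of 1.88 Å at the transition state. On this bond, the forecast of 1.95 Å for C4-O1 is 0.07 Å longer than the calculated value and counts as a hit. The epoxide closure shows a C8-O1 distance of 1.96 Å.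

How far has each bond come? A word on definitions is needed here: the bond orders are of Wiberg's kind, in the IAO basis and the charges are IAO charges, at B3LYP-D3(BJ)/def2-SVP. By that count, C6-C4 has made 59% of its change in bond order at the transition state, and C4-O1 has made 65% of its change in bond order. For the third bond, C8-O1 has made 38% of its change in bond order. The computed mean is this: on average the three forming and breaking bonds stand at 54% of their change in bond order. As to where the saddle point lies, the blind forecast that the transition state would be late does not hold: the saddle point is central.

The height remains, and its convention comes with it: energies are given in electronic energy at ωB97M-V/def2-TZVP//B3LYP-D3(BJ)/def2-SVP in the gas phase, unless something else is named, and a barrier is counted from the minimum at the reactant end of the path. Two other functionals are on hand, giving a barrier of 86.9 kcal/mol in electronic energy above the minimum at the reactant end of the path at B3LYP-D3(BJ)/def2-SVP in the gas phase and a barrier of 90.1 kcal/mol in electronic energy above the minimum at the reactant end of the path at M06-2X/def2-TZVP//B3LYP-D3(BJ)/def2-SVP in the gas phase. The reference method yields a barrier of 86.3 kcal/mol in electronic energy above the minimum at the reactant end of the path at ωB97M-V/def2-TZVP//B3LYP-D3(BJ)/def2-SVP in the gas phase. The blind forecast of 45.0 kcal/mol for the barrier in electronic energy above the minimum at the reactant end of the path at ωB97M-V/def2-TZVP//B3LYP-D3(BJ)/def2-SVP in the gas phase lies 41.3 kcal/mol under the calculated value.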